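`C[n:8]1[n:7][n:9][c:2](-c2ccccc2-c2ccc(Cl)cc2)[n:5]1`

A methyl group sits on N8 and an aryl group sits on C2 in the reaction as drawn, `C[n:8]1[n:7][n:9][c:2](-c2ccccc2-c2ccc(Cl)cc2)[n:5]1>>C[N-:8][N+:5]#[C:2]c1ccccc1-c1ccc(Cl)cc1.[N:7]#[N:9]`. As drawn, from left to right, this step is a loss of dinitrogen from a 2-substituted tetrazole to a nitrile imine. The ring of the reactant holds four nitrogen atoms and one carbon atom, five atoms in all, joined in the sequence N8, N7, N9, C2, N5 and closed by the bond from N5 to N8. The aryl group on C2 is a phenyl ring whose ortho carbon bears a second phenyl ring, and this second ring has a chlorine atom para to the bond between the two rings. Two ring bonds break: C2-N9, which joins the aryl-bearing carbon to N9, and N8-N7, which joins the methyl-bearing nitrogen to N7. N7 and N9 leave as the dinitrogen molecule `[N:7]#[N:9]`, in which N7-N9 rises to a triple bond. The other product is the open chain `C[N-:8][N+:5]#[C:2]c1ccccc1-c1ccc(Cl)cc1`, in which C2-N5 rises to a triple bond. N5 carries a formal positive charge in this chain, and the bonded atom N8 carries a formal negative charge. C2 is now the chain carbon bonded to N5 and to the aryl group, and N8 has two bonds, one to the methyl carbon and one to N5.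
All barriers rest on electronic energies from B3LYP-D3(BJ)/def2-SVP; as its zero a barrier has the reactant at its lowest located minimum; the structures are the gas-phase ones throughout, and a solvent model is laid on them in single-point calculations. This step has a barrier of 45.5 kcal/mol in a conductor-like polarizable continuum model of acetonitrile and one of 46.4 kcal/mol in the SMD (solvation model based on density) continuum model of acetonitrile; that makes a shift of +0.9 kcal/mol. Taking the 274 counted steps of the class together, the shifts centre on a median of +1.1 kcal/mol, with eight of ten inside +0.7 kcal/mol to +1.3 kcal/mol; this step, itself counted, lies within that span. As for a further step of this class, add 1.1 kcal/mol to its barrier in the conductor-like model of acetonitrile to estimate the one in the SMD model of acetonitrile; the margin that goes with the estimate is 0.4 kcal/mol, the span's greatest distance from the median; no error of a continuum model is in that margin, only the spread of the shift. Taking this step as the case, 45.5 kcal/mol plus 1.1 kcal/mol is 46.6 kcal/mol; in the SMD model of acetonitrile the calculation finds 46.4 kcal/mol; the two lie 0.2 kcal/mol apart, inside the margin; the barrier in the conductor-like model of acetonitrile, left as it is, lies 0.9 kcal/mol from the value computed in the SMD model of acetonitrile.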